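Which bonds change when this aryl azide adds to this methylcyclopropene, and how high is the barrier of the step? Read from the structures, the groups at the reacting atoms are an aryl ring on one end of the azide and a methyl group on one carbon of the alkene: `Fc1ccc([N:3]=[N+:4]=[N-:1])cc1.C[C:9]1=[CH:2]C1>>C[C@:9]12C[C@H:2]1[N:1]=[N:4][N:3]2c1ccc(F)cc1`. The step drawn here, read from left to right, is a 1,3-dipolar cycloaddition of an azide to an alkene.

The azide stands on a benzene ring that bears fluorine para to it. Its chain of three nitrogens runs N3, N4, N1: N3 is bonded to the ring, N4 in the middle carries the formal positive charge, and the terminal N1 carries the formal negative charge. The alkene is a cyclopropene, a three-membered carbon ring with its double bond between C9 and C2. C9 bears the methyl group, C2 bears one hydrogen, and the third ring atom, a methylene carbon without a label, is bonded to both.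

Two bonds form: N3-C9 joins the aryl-bearing nitrogen to the methyl-bearing carbon, and N1-C2 joins the terminal nitrogen to the carbon with the hydrogen. C9-C2 drops to a single bond, and N3-N4 drops to a single bond. N1-N4 is drawn as a double bond on both sides of the arrow, and the drawn product carries no formal charges. New in the product is a five-membered ring of N3, N4, N1, C2 and C9, which shares the C9-C2 bond with the three-membered ring. C9 now bears the methyl group, the methylene carbon, C2 and N3; C2 bears its hydrogen, the methylene carbon, C9 and N1; N3 bears the aryl ring, N4 and C9. Both C9 and C2 are drawn as stereocentres.

Both barriers are electronic energies in the gas phase, counted from the separated molecules, on geometries from B3LYP-D3(BJ)/def2-SVP. From B3LYP-D3(BJ)/def2-SVP to B3LYP-D3(BJ)/def2-TZVP this step's barrier goes from 9.1 kcal/mol to 12.2 kcal/mol: by +3.1 kcal/mol. The 443 steps of its class computed alike show +4.2 kcal/mol in the median for that change, eight of ten between +3.4 kcal/mol and +5.3 kcal/mol: this step lies under the lower end of that span. What to allow for on a next step of this class computed alike: 1.1 kcal/mol around the barrier at B3LYP-D3(BJ)/def2-SVP with the class's median added, as in eight of ten or more of these steps. On this step itself 9.1 kcal/mol with the median added gives 13.3 kcal/mol, 1.1 kcal/mol from the 12.2 kcal/mol at B3LYP-D3(BJ)/def2-TZVP: within that allowance.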